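`Cl[C:1]1=[C:8](Oc2ccccc2)[O:7][C:3](=[O:2])[C:5]1=[O:6]>>[O+:2]#[C-:3].Cl[C:1]([C:8](Oc1ccccc1)=[O:7])=[C:5]=[O:6]`

`CC(C)[C:8]1=[C:1](Cl)[C:5](=[O:6])[C:3](=[O:2])[O:7]1>>CC(C)[C:8]([C:1](Cl)=[C:5]=[O:6])=[O:7].[C-:3]#[O+:2]`

One class holds both reactions shown: taken from left to right as drawn, either one is a loss of carbon monoxide from a furan-2,3-dione to an alpha-oxoketene.

The single change between the two structures is the group on C8: the phenoxy member carries a phenoxy group there, the isopropyl member an isopropyl group. The phenoxy group is attached through its oxygen, the isopropyl group through its central carbon. On the left-hand side of each reaction stands one molecule, a five-membered ring with a chlorine substituent and two carbonyl groups. The ring runs C1, C8, O7, C3, C5 and back to C1, with the chlorine on C1, O2 on C3 and O6 on C5. On the right-hand side stand two molecules: carbon monoxide, made of C3 and O2, and an open chain in which C5 carries O6 as the ketene end, C1 carries the chlorine and C8 carries O7 as a carbonyl oxygen. Two bonds are gone on the right-hand side: O7-C3 and C3-C5. Every bond on the right-hand side joins atoms already joined on the left-hand side, and what differs is the multiplicity: O7-C8 rises to a double bond, C5-C1 rises to a double bond, C3-O2 rises to a triple bond, and C1-C8 drops to a single bond. On the left-hand side the group sits on C8, an atom whose bonds to O7 and C1 both change, next to O7, the atom at one end of the broken O7-C3. On the right-hand side it sits on that same C8, now the carbonyl carbon joined to C1.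

The reaction energies compared come from the single level B3LYP-D3(BJ)/def2-SVP, for the gas phase; both reaction energies are defined alike: the difference between the separate, relaxed molecules of the two sides, with the left-hand side subtracted; structures are not part of the comparison: reactants and products are those of B3LYP-D3(BJ)/def2-SVP, and so are the harmonic frequencies; two reaction energies within 1.0 kcal/mol of each other are too close to call; otherwise the more negative one is named as the lower; in the free energies the temperature is 298.15 K and each molecule is an ideal gas at 1 atm; both reactions split one molecule into two; the entropy gained with the new free motion enters only the free energy, with a minus sign.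

In electronic energy, 13.4 kcal/mol is computed as the reaction energy of the phenoxy member, 25.3 kcal/mol as that of the isopropyl member, so that the phenoxy member lies 11.9 kcal/mol lower.

The reaction energies in free energy are -2.0 kcal/mol (the phenoxy member) and 10.2 kcal/mol (the isopropyl member): a difference of 12.2 kcal/mol, and the phenoxy member lies lower.

Run the isopropyl member's reaction forwards and the phenoxy member's backwards, on paper: the energy of that exchange is the isopropyl member's reaction energy less the phenoxy member's.

On going from electronic energy to free energy the reaction energy of the phenoxy member shifts by -15.4 kcal/mol, the one of the isopropyl member by -15.1 kcal/mol; with its sign, the difference is +11.9 kcal/mol before and +12.2 kcal/mol after the change, 0.3 kcal/mol apart.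

From 235 reactions of this class 341 pairs were formed and counted: the median sizes are 15.7 kcal/mol for the shift of a reaction energy and 0.3 kcal/mol for the change of a difference; in eight pairs out of ten the change stays at 0.6 kcal/mol or less; of 196 pairs with a lower member in electronic energy, that member is still the lower in free energy in 188, the other one in none, and the call is too close in 8; this pair was itself counted.

If a further pair from the class is to be judged, no correction is applied: the difference in electronic energy is taken over in free energy, and eight times out of ten that misses by 0.6 kcal/mol or less; the lower member stays the lower in 188 of 196 pairs that can be ranked; the 0.3 kcal/mol of a difference compares with 15.7 kcal/mol for a reaction energy on its own: at least double; agreement between the two settings is counted; the accuracy of the harmonic treatment is a separate matter.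

The rule, applied to this pair, misses by 0.3 kcal/mol, within the 0.6 kcal/mol allowed; the ranking is the same both times: the phenoxy member lies lower in electronic energy and in free energy.

How often such an estimate holds was counted on some computed cases of the class; for further cases it may hold less often.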